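The bonds to be made and broken, named by their atom labels, are read from the drawing of the reaction: `[N-:5]=[N+:7]=[O:8].COc1cccc([C:4]#[C:1]C)c1>>COc1cccc(-[c:4]2[n:5][n:7][o:8][c:1]2C)c1`. As drawn, from left to right, this step is a 1,3-dipolar cycloaddition of nitrous oxide to an alkyne. The left side holds two molecules. Nitrous oxide, `[N-:5]=[N+:7]=[O:8]`, is an open chain of three atoms in the sequence N5, N7, O8, drawn with two double bonds, N7-N5 and O8-N7, a formal negative charge on the terminal N5 and a formal positive charge on the central N7. The second molecule, `C[C:1]#[C:4]c1cccc(OC)c1`, is an alkyne whose triple bond C1-C4 stands between two carbon substituents. The right side holds one molecule, `COc1cccc(-[c:4]2[n:5][n:7][o:8][c:1]2C)c1`, which carries no formal charge at any atom. Two bonds are new there, O8-C1 and N5-C4, and they close a five-membered ring whose members are C4, N5, N7, O8 and C1. No bond breaks outright. O8-N7 drops to a single bond, and O8 is drawn with two single bonds, to N7 and C1. C1-C4, triple on the left, is a bond of the ring on the right. At the carbon ends, C1, the atom that takes O8, bears a methyl group, and C4, the atom that takes N5, bears a phenyl ring with a methoxy group meta to C4. Geometries, harmonic frequencies and energies are all computed at B3LYP-D3(BJ)/def2-SVP in the gas phase; a reaction energy here is the product side's energy less the reactant side's, taken between the separate, relaxed molecules of the two sides; throughout this class two molecules become one; each species counts as an ideal gas at 1 atm, 298.15 K. The electronic reaction energy of this step, -44.9 kcal/mol, becomes -29.2 kcal/mol in free energy: the correction amounts to +15.7 kcal/mol. By itself the entropy term is +13.6 kcal/mol: of two molecules' translation and rotation only one molecule's is left in the product; beside the entropy term stands +2.1 kcal/mol of zero-point energy and thermal enthalpy. Across all classes, over 22,021 computed steps in which two molecules become one (none larger than 28 non-hydrogen atoms), the median correction is +18.1 kcal/mol, four in five from +16.1 kcal/mol to +19.7 kcal/mol; for a similar step of a class not counted here: add 18.1 kcal/mol to its electronic reaction energy; margin 2.0 kcal/mol. That margin comes from the classes counted, most of them cycloadditions, and does not hold for every class: many steps that join two molecules add only about 15 kcal/mol. Counting this class alone, 56 steps give a median correction of +15.6 kcal/mol, four in five between +14.5 kcal/mol and +16.6 kcal/mol; the step told here stands inside that range. The reaction energy in free energy of a further step of this class is estimated by its electronic reaction energy plus 15.6 kcal/mol, the margin being 1.1 kcal/mol, as far as that range reaches from the median; such a margin covers the correction alone and says nothing of how accurate either reaction energy is. The coarser rule, worked on this step, gives -26.8 kcal/mol where the calculation has -29.2 kcal/mol: 2.4 kcal/mol apart, outside the coarser rule's margin of 2.0 kcal/mol. Worked with the class's median, -44.9 kcal/mol plus 15.6 kcal/mol comes to -29.3 kcal/mol, 0.1 kcal/mol from the computed -29.2 kcal/mol, inside the class's margin of 1.1 kcal/mol; the nearer estimate is the class's.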